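What has to be made and broken in `CC[S+:3]([CH2:7][CH3:5])[CH-:4]c1ccc(C#N)cc1>>[CH2:5]=[CH2:7].CC[S:3][CH2:4]c1ccc(C#N)cc1`?

One bond forms and two break: H5-C4 forms, while H5-C5 and C7-S3 break. The step drawn here, read from left to right, is an alpha',beta elimination of a free sulfonium ylide over five centres, the ylide carbon taking the beta hydrogen, giving an alkene and a sulfide.

Start with the reactant, `CC[S+:3]([CH-:4]c1ccc(C#N)cc1)[CH2:7][CH3:5]`. Its sulfur, S3, carries the formal positive charge and has three carbon partners: C4, C7 and the unlabelled methylene carbon of an ethyl group. C4 carries the formal negative charge, one hydrogen and a benzene ring, and that ring has a cyano group at the position opposite C4. C7 and C5 make up a second ethyl group: C7 is the methylene end on S3, and C5 is the methyl end, with H5 among its three hydrogens. H5 passes from C5 to C4, which then has two hydrogens. With C7-S3 gone, C5-C7 rises to a double bond, and C5 and C7 make up ethene, `C=C`. The other product, `CC[S:3][CH2:4]c1ccc(C#N)cc1`, is a neutral sulfide in which S3 is bonded to C4 and to the ethyl group.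

Each barrier stands above the reactant at its lowest located minimum; every structure stays as optimised in the gas phase; a solvent model changes the energy alone; the level is B3LYP-D3(BJ)/def2-SVP throughout, and the kind of energy is electronic. For this step the calculation gives a barrier of 15.8 kcal/mol in the gas phase and of 19.7 kcal/mol in a conductor-like polarizable continuum model of acetonitrile: the change of medium shifts the barrier by +3.9 kcal/mol. Among the steps counted for the class, 62 in all, the shifts centre on a median of +1.2 kcal/mol, with eight of ten inside +0.3 kcal/mol to +2.2 kcal/mol; this step is not one of the counted; it lies above that span. Where a further step of this class comes in, the estimate of the barrier in the conductor-like model of acetonitrile is the value in the gas phase plus 1.2 kcal/mol, the margin being 1.0 kcal/mol, the farthest that the span runs from its median; the margin takes up the spread of the shift: how near a continuum model comes to a real solvent is another matter; with 1.0 kcal/mol of margin on 1.2 kcal/mol, eight cases of ten share the sign of the shift, while its size runs from +0.3 kcal/mol to +2.2 kcal/mol: which way is settled, how far is not. With this step's own numbers the rule reads 15.8 kcal/mol plus 1.2 kcal/mol, or 17.0 kcal/mol; the calculation in the conductor-like model of acetonitrile gives 19.7 kcal/mol; the gap, 2.7 kcal/mol, lies outside the margin; with nothing added the gap would be 3.9 kcal/mol. On the same geometries the more reliable ωB97M-V/def2-TZVP gives this step a gas-phase barrier of 25.4 kcal/mol.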